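In `c1ccc([C:2]#[N+:5][S-:1])cc1` a phenyl group sits on C2, and N5, with its formal positive charge, links C2 to S1, which carries the formal negative charge. In `C/[CH:9]=[CH:8]/c1ccco1` a furyl ring sits on C8 and a methyl group sits on C9. The reaction as drawn is `c1ccc([C:2]#[N+:5][S-:1])cc1.C/[CH:9]=[CH:8]/c1ccco1>>C[C@H:9]1[S:1][N:5]=[C:2](c2ccccc2)[C@@H:8]1c1ccco1`. As drawn, from left to right, this step is a 1,3-dipolar cycloaddition of a nitrile sulfide to an alkene. Bonds C2-C8 and S1-C9 form in the same step, C8-C9 drops to a single bond, and C2-N5 drops to a double bond. The product holds a five-membered ring with sulfur and nitrogen as neighbours.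

The forecaster reasoned that a high-energy and weakly bound dipole should lower the barrier. It reasoned that an alkene with a group on each carbon should be harder to reach than a terminal one, and it expected the two effects to roughly offset. Two new sigma bonds paid for by two pi bonds should make the step strongly downhill, and an unstable dipole closing a sulfur-containing ring should add to that.

How high is the climb, and what does the word barrier mean for it? For the climb to the saddle point, here the level is ωB97M-V/def2-TZVP//B3LYP-D3(BJ)/def2-SVP in the gas phase, energies are told in electronic energy and a barrier is measured from the separated molecules, save where something else is named. The calculation finds a barrier of 9.6 kcal/mol at ωB97M-V/def2-TZVP//B3LYP-D3(BJ)/def2-SVP in the gas phase, in electronic energy, above the separated molecules. As to the height of that climb, the blind forecast of 13.0 kcal/mol for the barrier in electronic energy above the separated molecules at ωB97M-V/def2-TZVP//B3LYP-D3(BJ)/def2-SVP in the gas phase lies 3.4 kcal/mol over the calculated value.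

The same saddle point carries other numbers once the motion of the nuclei enters the energy. Zero-point energy comes in next, with a barrier of 10.2 kcal/mol at ωB97M-V/def2-TZVP//B3LYP-D3(BJ)/def2-SVP in the gas phase, in electronic energy with zero-point energy, above the separated molecules. Enthalpy comes next, with a barrier of 10.0 kcal/mol at ωB97M-V/def2-TZVP//B3LYP-D3(BJ)/def2-SVP in the gas phase, in enthalpy, above the separated molecules. The free energy of activation is the difference in Gibbs free energy between the saddle point and the separated molecules, the quantity that fixes the rate constant. The harmonic treatment gives a barrier of 22.2 kcal/mol at ωB97M-V/def2-TZVP//B3LYP-D3(BJ)/def2-SVP in the gas phase, in free energy (harmonic, 1 atm), above the separated molecules. Treating the low modes after Grimme gives a barrier of 23.8 kcal/mol at ωB97M-V/def2-TZVP//B3LYP-D3(BJ)/def2-SVP in the gas phase, in free energy (low modes after Grimme, 1 atm), above the separated molecules. The other standard state turns the harmonic value into a barrier of 20.3 kcal/mol at ωB97M-V/def2-TZVP//B3LYP-D3(BJ)/def2-SVP in the gas phase, in free energy (harmonic, 1 M), above the separated molecules. The value with treated low modes becomes a barrier of 21.9 kcal/mol at ωB97M-V/def2-TZVP//B3LYP-D3(BJ)/def2-SVP in the gas phase, in free energy (low modes after Grimme, 1 M), above the separated molecules.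

Now the level of theory. Keeping the structures of the saddle point and of the minima on both sides as B3LYP-D3(BJ)/def2-SVP gave them, the barrier in electronic energy above the separated molecules in the gas phase is 6.7 kcal/mol at B3LYP-D3(BJ)/def2-SVP, 9.3 kcal/mol at B3LYP-D3(BJ)/def2-TZVP, 5.5 kcal/mol at PBE0-D3(BJ)/def2-SVP and 9.6 kcal/mol at ωB97M-V/def2-TZVP. For the basis set, in electronic energy in the gas phase, the change from B3LYP-D3(BJ)/def2-SVP to B3LYP-D3(BJ)/def2-TZVP//B3LYP-D3(BJ)/def2-SVP raises the barrier, counted from the separated molecules, by 2.6 kcal/mol. For the functional, in electronic energy in the gas phase, the change from B3LYP-D3(BJ)/def2-SVP to PBE0-D3(BJ)/def2-SVP//B3LYP-D3(BJ)/def2-SVP lowers the barrier, counted from the separated molecules, by 1.2 kcal/mol.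

What remains is where the step leads. The path shows a reaction energy of -39.0 kcal/mol at ωB97M-V/def2-TZVP//B3LYP-D3(BJ)/def2-SVP in the gas phase, in electronic energy, between the minima at the two ends of the path. The geometry's own level shows a reaction energy of -27.8 kcal/mol at B3LYP-D3(BJ)/def2-SVP in the gas phase, in electronic energy, between the minima at the two ends of the path. The two sides show a reaction energy of -48.4 kcal/mol at ωB97M-V/def2-TZVP//B3LYP-D3(BJ)/def2-SVP in the gas phase, in electronic energy, between the separate, relaxed molecules of the two sides. The blind forecast of -47.0 kcal/mol for the reaction energy in electronic energy between the separate, relaxed molecules of the two sides at ωB97M-V/def2-TZVP//B3LYP-D3(BJ)/def2-SVP in the gas phase lies 1.4 kcal/mol over the calculated value and counts as a hit.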